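`[BH3-:1][NH3+:3].FC(F)(F)c1cccc(C[CH:8]=[O:9])c1`

Drawn side by side, the two reactions share everything around the reacting atoms: in both, `[BH3-:1][NH3+:3]` meets an aldehyde whose C8 carries one hydrogen and a methylene, with O9 bound to C8 alone. The methylene is joined to a benzene ring, and that ring is the one place where the reactions differ: `[O:9]=[CH:8]Cc1cccc(C(F)(F)F)c1` has a trifluoromethyl group at the meta position, `COc1ccccc1C[CH:8]=[O:9]` a methoxy group at the ortho position. In both, H1 passes from B1 to C8 and H3 passes from N3 to O9; the bonds B1-H1 and H3-N3 break, H1-C8 and H3-O9 form, and C8-O9 drops to a single bond. The changed group stands on neither reacting atom and next to neither: the ring carbons and the methylene lie between it and C8.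

The forecaster reasoned that the barrier would depend mainly on how electrophilic C8 was. It reasoned that the methylene would leave the ring only induction and through-space effects to act with. The forecaster expected the trifluoromethyl group to make C8 more positive and readier to accept H1. It also expected the methoxy group to be a mild donor. The forecaster argued that the methoxy oxygen could hold a hydrogen on N3 in the complex of the two partners. It reasoned that any stabilisation lost at the transition state would add to the barrier of the methoxy member. The forecaster judged that both effects would point the same way. It expected the trifluoromethyl member to have the lower barrier, and it expected the methylene to keep the gap small.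

What follows is electronic energy at ωB97M-V/def2-TZVP on geometries from B3LYP-D3(BJ)/def2-SVP in the gas phase wherever nothing else is named, with each barrier counted from the complex of the two partners. The blind forecast that the 3-(trifluoromethyl)phenyl member would have the lower barrier holds: the barrier in electronic energy above the complex of the two partners at ωB97M-V/def2-TZVP//B3LYP-D3(BJ)/def2-SVP in the gas phase for the 2-methoxyphenyl member, 15.9 kcal/mol, is higher than that for the 3-(trifluoromethyl)phenyl member, 13.3 kcal/mol. For the size of the difference, the blind forecast of 1.2 kcal/mol for the gap by which the 3-(trifluoromethyl)phenyl member would lie below the other, both barriers taken in electronic energy above the complex of the two partners at ωB97M-V/def2-TZVP//B3LYP-D3(BJ)/def2-SVP in the gas phase, came out 1.4 kcal/mol too small, which counts as a hit. In the calculation, the barrier in electronic energy above the complex of the two partners at ωB97M-V/def2-TZVP//B3LYP-D3(BJ)/def2-SVP in the gas phase of the 3-(trifluoromethyl)phenyl member lies 2.6 kcal/mol below that of the 2-methoxyphenyl member.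

What do the two transition states look like? By bond order is meant the Wiberg bond order in the IAO basis, by charge the IAO charge, at B3LYP-D3(BJ)/def2-SVP. The transition state is early in both members. The bonds at H1 come up in the trifluoromethyl case: B1-H1 and H1-C8 are about equally far along at the transition state of the 3-(trifluoromethyl)phenyl member, and H1-C8 is further along than H3-O9 at the transition state of the 3-(trifluoromethyl)phenyl member. For the bonds at H3 in that structure, at the transition state of the 3-(trifluoromethyl)phenyl member, H3-O9 and H3-N3 are about equally far along. The methoxy case comes next with its four bonds: at the transition state of the 2-methoxyphenyl member, B1-H1 and H1-C8 are about equally far along, and at the transition state of the 2-methoxyphenyl member, H3-O9 is less advanced than B1-H1. For the bonds at H3 there, H3-O9 and H3-N3 are about equally far along at the transition state of the 2-methoxyphenyl member, and at the transition state of the 2-methoxyphenyl member, B1-H1 is further along than H3-N3. Set side by side, the two members are about the same in the share of its change in bond order that H3-O9 has made, the share of its change in bond order that H1-C8 has made, the share of its change in bond order that H3-N3 has made, the share of its change in bond order that B1-H1 has made, the charge on H3, the charge on N3, the charge on B1, the charge on H1, the charge on C8 and the charge on O9, all at the transition state.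

The far end of the path comes next: the reaction energy in electronic energy between the minima at the two ends of the path at ωB97M-V/def2-TZVP//B3LYP-D3(BJ)/def2-SVP in the gas phase for the 3-(trifluoromethyl)phenyl member, -19.7 kcal/mol, is lower than that for the 2-methoxyphenyl member, -18.5 kcal/mol. With the functional and basis set of the geometries, the 3-(trifluoromethyl)phenyl member shows a barrier of 7.6 kcal/mol in electronic energy above the complex of the two partners at B3LYP-D3(BJ)/def2-SVP in the gas phase for the 3-(trifluoromethyl)phenyl member. The 2-methoxyphenyl member shows a barrier of 13.0 kcal/mol in electronic energy above the complex of the two partners at B3LYP-D3(BJ)/def2-SVP in the gas phase for the 2-methoxyphenyl member.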